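`N#C[C:6]#[N+:7][O-:8].C1CC[C:9](=[S:2])CC1`

The ring in which the bonds change holds five reacting atoms at the saddle point: C6, N7, O8, C9 and S2. The reaction as drawn shows where each of them comes from: `N#C[C:6]#[N+:7][O-:8].C1CC[C:9](=[S:2])CC1>>N#C[C:6]1=[N:7][O:8][C:9]2(CCCCC2)[S:2]1`

What can be read off the structures? In `N#C[C:6]#[N+:7][O-:8]`, C6 carries the cyano group and is triply bonded to N7. N7 bears a formal positive charge and O8 a formal negative one. In `[S:2]=[C:9]1CCCCC1`, C9 belongs to a six-membered carbon ring and is doubly bonded to S2. In `N#C[C:6]1=[N:7][O:8][C:9]2(CCCCC2)[S:2]1`, that carbon ring is still there, and C9 also carries O8 and S2.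

Which bonds change as drawn? Two bonds form, C6-S2 and O8-C9. S2-C9 drops to a single bond. C6-N7 is drawn triple on the left and double on the right.

The step drawn here, read from left to right, is a 1,3-dipolar cycloaddition of a nitrile oxide to a thiocarbonyl group.

Where do the energies of this step come from? The saddle point and the minima on both sides were optimised at B3LYP-D3(BJ)/def2-SVP. Every other level named here is a single point on those geometries.

How far does the barrier differ from level to level? What follows is electronic energy at B3LYP-D3(BJ)/def2-SVP in the gas phase, with each barrier counted from the separated molecules, wherever nothing else is named. Two of the levels share the leading name of the geometry's own level. For one of this pair, going from B3LYP-D3(BJ)/def2-SVP to B3LYP/6-31G(d)//B3LYP-D3(BJ)/def2-SVP, in electronic energy in the gas phase, raises the barrier, counted from the separated molecules, by 5.8 kcal/mol. For the other, going from B3LYP-D3(BJ)/def2-SVP to B3LYP-D3(BJ)/def2-TZVP//B3LYP-D3(BJ)/def2-SVP, in electronic energy in the gas phase, raises the barrier, counted from the separated molecules, by 1.7 kcal/mol. Now the name changes and that basis set stays: going from B3LYP-D3(BJ)/def2-SVP to PBE0-D3(BJ)/def2-TZVP//B3LYP-D3(BJ)/def2-SVP, in electronic energy in the gas phase, raises the barrier, counted from the separated molecules, by 2.0 kcal/mol. The remaining name gives the fourth case, in which going from B3LYP-D3(BJ)/def2-SVP to ωB97X-D/def2-TZVP//B3LYP-D3(BJ)/def2-SVP, in electronic energy in the gas phase, raises the barrier, counted from the separated molecules, by 6.1 kcal/mol.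

How high, then, are the barriers themselves? Starting from the geometry's own level, the step has a barrier of 3.1 kcal/mol above the separated molecules, in electronic energy at B3LYP-D3(BJ)/def2-SVP in the gas phase. In the order of the shifts, the calculation then places the saddle point at a barrier of 8.9 kcal/mol above the separated molecules, in electronic energy at B3LYP/6-31G(d)//B3LYP-D3(BJ)/def2-SVP in the gas phase. The second case has a barrier of 4.8 kcal/mol above the separated molecules, in electronic energy at B3LYP-D3(BJ)/def2-TZVP//B3LYP-D3(BJ)/def2-SVP in the gas phase. The third has a barrier of 5.1 kcal/mol above the separated molecules, in electronic energy at PBE0-D3(BJ)/def2-TZVP//B3LYP-D3(BJ)/def2-SVP in the gas phase. The fourth has a barrier of 9.2 kcal/mol above the separated molecules, in electronic energy at ωB97X-D/def2-TZVP//B3LYP-D3(BJ)/def2-SVP in the gas phase.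

What separates the two sides of the reaction? Again the geometry's own level opens the sequence, with a reaction energy that comes to -39.3 kcal/mol between the separate, relaxed molecules of the two sides, in electronic energy at B3LYP-D3(BJ)/def2-SVP in the gas phase. The first of the single points brings a reaction energy that comes to -34.7 kcal/mol between the separate, relaxed molecules of the two sides, in electronic energy at B3LYP/6-31G(d)//B3LYP-D3(BJ)/def2-SVP in the gas phase. The second brings a reaction energy that comes to -37.4 kcal/mol between the separate, relaxed molecules of the two sides, in electronic energy at B3LYP-D3(BJ)/def2-TZVP//B3LYP-D3(BJ)/def2-SVP in the gas phase. The third comes out with a reaction energy that comes to -45.0 kcal/mol between the separate, relaxed molecules of the two sides, in electronic energy at PBE0-D3(BJ)/def2-TZVP//B3LYP-D3(BJ)/def2-SVP in the gas phase. The fourth closes the sequence with a reaction energy that comes to -42.8 kcal/mol between the separate, relaxed molecules of the two sides, in electronic energy at ωB97X-D/def2-TZVP//B3LYP-D3(BJ)/def2-SVP in the gas phase.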